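The reactant `C[c:1]1[cH:5][n:7][o:8][cH:4]1` is a ring of five atoms in which O8 is bonded to N7 and to C4, N7 to C5, and C1 lies between C5 and C4. A methyl group sits on C1; C4 and C5 each carry a hydrogen. The products as drawn are `C[C:1]#[CH:4]`, which keeps the methyl group on C1, and `[N+:7]([O-:8])#[CH:5]`, in which N7 bears a formal positive and O8 a formal negative charge. Reading one side against the other, two bonds break: C1-C5 breaks and C4-O8 breaks. The atoms C1 and C4 stay joined in one fragment, and C5, N7 and O8 stay joined in the other. At the saddle point the reacting atoms form a ring of five atoms.

The saddle point and the minima on either side of it were optimised at B3LYP-D3(BJ)/def2-SVP; the two further levels are single points on those structures. For the energies a convention is needed: the level is B3LYP-D3(BJ)/def2-SVP in the gas phase and the energies are given in electronic energy, unless something else is named; a barrier is counted from the minimum at the reactant end of the path.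

Two questions are open. How high is the barrier for this cleavage? And by how much does that number differ among the three levels?

The shifts are taken up ahead of the barriers, beginning with the level that shares the basis set of the geometries. In the calculation, going from B3LYP-D3(BJ)/def2-SVP to B3LYP/def2-SVP//B3LYP-D3(BJ)/def2-SVP, in electronic energy in the gas phase, moves the barrier, counted from the minimum at the reactant end of the path, by 0.2 kcal/mol, which counts as about the same. For the remaining level, going from B3LYP-D3(BJ)/def2-SVP to ωB97M-V/def2-TZVP//B3LYP-D3(BJ)/def2-SVP, in electronic energy in the gas phase, raises the barrier, counted from the minimum at the reactant end of the path, by 6.5 kcal/mol.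

The barriers themselves stand in the same order of levels. The geometry's own level yields a barrier of 93.4 kcal/mol in electronic energy above the minimum at the reactant end of the path at B3LYP-D3(BJ)/def2-SVP in the gas phase. The single points then give a barrier of 93.7 kcal/mol in electronic energy above the minimum at the reactant end of the path at B3LYP/def2-SVP//B3LYP-D3(BJ)/def2-SVP in the gas phase. The last level returns a barrier of 99.9 kcal/mol in electronic energy above the minimum at the reactant end of the path at ωB97M-V/def2-TZVP//B3LYP-D3(BJ)/def2-SVP in the gas phase.

What separates the minima at the two ends of the path? The cleavage comes with a 76.0 kcal/mol reaction energy in electronic energy between the minima at the two ends of the path at B3LYP-D3(BJ)/def2-SVP in the gas phase. Next stands a 73.5 kcal/mol reaction energy in electronic energy between the minima at the two ends of the path at B3LYP/def2-SVP//B3LYP-D3(BJ)/def2-SVP in the gas phase. The third value is a 79.5 kcal/mol reaction energy in electronic energy between the minima at the two ends of the path at ωB97M-V/def2-TZVP//B3LYP-D3(BJ)/def2-SVP in the gas phase.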